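`CCC(=O)[N-:8][N+:9](C)=[CH2:1].Cl[C:4]#[CH:2]>>CCC(=O)[N:8]1[N:9](C)[CH2:1][C:4](Cl)=[CH:2]1`

`COC(=O)[N-:8][N+:9](C)=[CH2:1].Cl[C:4]#[CH:2]>>COC(=O)[N:8]1[N:9](C)[CH2:1][C:4](Cl)=[CH:2]1`

One class holds both reactions shown: taken from left to right as drawn, either one is a 1,3-dipolar cycloaddition of an azomethine imine to an alkyne.

Both reactions have the same alkyne, chloroethyne, with chlorine on C4 and hydrogen on C2. Both also have the same core in the other molecule: C1 is a methylene end doubly bonded to N9, N9 bears a methyl group and a positive formal charge, and N8 bears a negative formal charge and an acyl group. These two separate molecules stand on the left-hand side of each reaction. On the right-hand side stands one neutral molecule with a five-membered ring of N8, N9, C1, C4 and C2. The bonds C1-C4 and N8-C2 are new on the right-hand side. C1-N9 drops to a single bond, and the triple bond C4-C2 drops to a double bond. No bond between two atoms is gone, while the formal charges on N8 and N9 have disappeared. The one changed group stands on the carbonyl carbon of the acyl group: the ethyl member carries an ethyl group there, the methoxy member a methoxy group. On each side this carbonyl carbon is bonded to N8, so the changed group stands on no atom whose bonds change and next to none; the carbonyl carbon separates it from N8.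

The four reaction energies are electronic energies, computed at B3LYP-D3(BJ)/def2-SVP; the same structures, those optimised in the gas phase, are used in both media; two reaction energies within 1.0 kcal/mol of each other are too close to call; otherwise the more negative one is named as the lower; for both members the reaction energy is taken between the separate, relaxed molecules of the two sides, right-hand side less left-hand side. In the gas phase, -69.3 kcal/mol is computed as the reaction energy of the ethyl member, -69.3 kcal/mol as that of the methoxy member, one and the same value to the tenth: no lower member is named. In a conductor-like polarizable continuum model of acetonitrile the ethyl member shows a reaction energy of -65.9 kcal/mol, the methoxy member one of -64.7 kcal/mol, so that the ethyl member lies 1.2 kcal/mol lower. The difference, the methoxy member's reaction energy less the ethyl member's, is what a formal exchange would cost or give: the methoxy member's reaction forwards together with the ethyl member's backwards. The shifts from the gas phase to the conductor-like model of acetonitrile are +3.4 kcal/mol (the ethyl member) and +4.6 kcal/mol (the methoxy member): the difference goes from 0.0 kcal/mol to +1.2 kcal/mol, a change of 1.2 kcal/mol. The count for this class covers 79 pairs built from 92 reactions: the median sizes are 5.1 kcal/mol for the shift of a reaction energy and 0.7 kcal/mol for the change of a difference; in eight pairs out of ten the change stays at 1.6 kcal/mol or less; for the 55 pairs that can be ranked in the gas phase, the ranking in the conductor-like model of acetonitrile is the same in 52, reversed in none and too close to call in 3; this pair was itself counted. Looking ahead to the next pair of this class, carry the difference in the gas phase over unchanged; eight times out of ten the difference in the conductor-like model of acetonitrile lies within 1.6 kcal/mol of that; the ranking is kept in 52 of 55 ranked pairs; single reaction energies are shifted at least twice as much, 5.1 kcal/mol against 0.7 kcal/mol in the median; the counts compare one setting with the other and give no verdict on the continuum model. Held against that rule, this pair's difference changes by 1.2 kcal/mol, within the rule's 1.6 kcal/mol; no ranking can be given in the gas phase; in the conductor-like model of acetonitrile the ethyl member is the lower.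

How often such an estimate holds was counted on some computed cases of the class; for further cases it may hold less often.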